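What do the drawn structures say before any energy is asked for? The reactant `N[c:9]1c[nH:8][c:4]([CH:3]=O)[cH:1]1` is a five-membered ring holding one nitrogen, N8, which carries a hydrogen. C4 sits next to N8 and bears the formyl group through its carbon C3. C1 is the ring carbon beside C4 and carries only a hydrogen. C9, on the other side of C1, bears the amino group. In the product `N[C:9]1=C[NH+:8]=[C-:4][CH:1]1[CH:3]=O` the formyl group stands on C1, N8 is drawn with a positive charge and C4 with a negative one.

Which bonds have to change for that? C4-C3 breaks and C3-C1 forms, and the formyl carbon moves from one ring carbon to its neighbour. At the saddle point the reacting atoms C1, C3 and C4 form a ring of three atoms.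

How high is the climb, and by what convention is it counted? Here a statement of terms is needed: what follows is electronic energy at B3LYP-D3(BJ)/def2-SVP in the gas phase wherever nothing else is named, with each barrier counted from the minimum at the reactant end of the path. The saddle point and the minima on both sides were optimised there, and every other level named below is a single point on those structures. For the migration the calculation finds a barrier of 67.0 kcal/mol in electronic energy above the minimum at the reactant end of the path at B3LYP-D3(BJ)/def2-SVP in the gas phase. Where does the product end lie? The answer is a reaction energy of 53.1 kcal/mol in electronic energy between the minima at the two ends of the path at B3LYP-D3(BJ)/def2-SVP in the gas phase.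

What remains when the dispersion term is left out? Then the step has a barrier of 67.4 kcal/mol in electronic energy above the minimum at the reactant end of the path at B3LYP/def2-SVP//B3LYP-D3(BJ)/def2-SVP in the gas phase. On that term itself, at B3LYP-D3(BJ)/def2-SVP, in electronic energy, the D3(BJ) dispersion term moves the barrier, counted from the minimum at the reactant end of the path, by 0.5 kcal/mol, which counts as about the same. The two ends of the path are then separated by a reaction energy of 53.9 kcal/mol in electronic energy between the minima at the two ends of the path at B3LYP/def2-SVP//B3LYP-D3(BJ)/def2-SVP in the gas phase.

What does the third level give on the same structures? It returns a barrier of 63.0 kcal/mol in electronic energy above the minimum at the reactant end of the path at ωB97M-V/def2-TZVP//B3LYP-D3(BJ)/def2-SVP in the gas phase. Beside it stands a reaction energy of 47.9 kcal/mol in electronic energy between the minima at the two ends of the path at ωB97M-V/def2-TZVP//B3LYP-D3(BJ)/def2-SVP in the gas phase. How large is the shift in the barrier against the level of the geometry? As computed, in electronic energy in the gas phase, the change from B3LYP-D3(BJ)/def2-SVP to ωB97M-V/def2-TZVP//B3LYP-D3(BJ)/def2-SVP lowers the barrier, counted from the minimum at the reactant end of the path, by 3.9 kcal/mol.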